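Bonds to make and break in `C=[C:8]1C[N:9]1/[CH:7]=[N:5]/C>>C=[C:8]1C[N:9]=[CH:7][N:5]1C`: N5-C8 forms and C8-N9 breaks. In this step a carbon-nitrogen bond forms, a carbon-nitrogen bond breaks, a carbon-nitrogen single bond becomes a double bond and a carbon-nitrogen double bond becomes a single bond; the steps of its class, steps that start from one molecule, taken from a public data set and computed anew, all share this pattern of bonds between the same elements. Membership goes by the changing bonds and by which of them share an atom, not by what else the molecule bears; the largest member has 9 non-hydrogen atoms.

The reactant is an aziridine: a three-membered ring of N9, C8 and one methylene carbon. C8 bears no hydrogen: its bonds go to N9, to the ring methylene carbon and, by an exocyclic double bond, to a terminal methylene carbon. N9 also has no hydrogen, and its bond out of the ring runs to C7. C7 bears one hydrogen and a double bond to N5, and N5 bears a methyl group. Along that chain N5 stands three bonds from C8. At the saddle point N5, C7, N9 and C8 are the reacting atoms, and they form a ring of four atoms. C7-N9 rises to a double bond. N5-C7 drops to a single bond. New in the product is a five-membered ring, closed through N5-C8. N5 now bears C7, C8 and the methyl group through single bonds, and N9 now bears the ring methylene carbon and, by its double bond, C7. C8 now bears N5 in the place of N9.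

In this class one molecule passes through the saddle point; level, geometries and harmonic frequencies: B3LYP-D3(BJ)/def2-SVP, gas phase; both barriers count from the minimum at the reactant end of the path. Zero-point energy is what a molecule's vibrations keep at absolute zero; a barrier takes in its change from starting point to saddle point. This step's barrier is 47.3 kcal/mol in electronic energy and 45.0 kcal/mol with zero-point energy: a correction of -2.3 kcal/mol. The class is counted over 76 steps: their median correction is -2.2 kcal/mol, and four in five of them fall between -3.1 kcal/mol and -1.5 kcal/mol; the step told here lies inside that range. A margin of 0.9 kcal/mol around the electronic barrier less 2.2 kcal/mol took in at least four in five of these steps: keep it for a further step. What the median correction gives here, 45.1 kcal/mol, misses the computed 45.0 kcal/mol by 0.1 kcal/mol: inside the margin.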